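Groups at the reacting atoms first, read straight off `C=CC[N+:7](=[CH2:4])[O-:3].C[C:9]([N+](=O)[O-])=[CH2:1]>>C=CC[N:7]1[CH2:4][C@@:9](C)([N+](=O)[O-])[CH2:1][O:3]1`: an allyl group on N7, and a methyl group plus a nitro group on C9. As drawn, from left to right, this step is a 1,3-dipolar cycloaddition of a nitrone to an alkene. Note to self on the nitrone: its three-atom unit runs C4, N7, O3. C4 is a bare methylene end, double-bonded to N7. N7 carries the formal plus charge and the allyl group. O3 carries the formal minus charge and is bonded to N7 alone. Now the alkene: C1 is its methylene end, double-bonded to C9, and C9 has no hydrogen on it, just the methyl and nitro groups. Two bonds form. C4-C9 joins the carbon end of the nitrone to the substituted alkene carbon, and O3-C1 joins the oxygen end of the nitrone to the methylene end of the alkene. C4-N7 drops to a single bond, and so does C9-C1. New in the product: a five-membered ring of N7, C4, C9, C1 and O3, with the formal charges on N7 and O3 gone. C9 is now a stereocentre bearing the methyl group, the nitro group, C4 and C1. The two barriers are taken from the separated molecules; one level serves throughout, B3LYP-D3(BJ)/def2-SVP, for geometries and harmonic frequencies too; free energies are for ideal gases at 1 atm each, 298.15 K; in this class two molecules meet at the saddle point. The transition state computed for this step is the exo one; the endo one lies lower in energy. Three terms lead from the electronic barrier to the free energy of activation: zero-point energy, thermal enthalpy, and minus the temperature times the entropy, each as a change. In free energy the barrier of this step reads 17.6 kcal/mol, in electronic energy 2.5 kcal/mol: they differ by the correction, +15.1 kcal/mol. The entropy term alone comes to +14.0 kcal/mol: at the saddle point two molecules move as one unit, and free motion has turned into vibration. 318 of this class's steps give a median correction of +14.6 kcal/mol; their middle four fifths span +13.6 kcal/mol to +15.5 kcal/mol; the step told here lies inside that range. Adding 14.6 kcal/mol to the electronic barrier of each of these steps gave the one in free energy to within 1.0 kcal/mol in at least four cases in five: the margin to keep. The rule's answer for this step is 17.1 kcal/mol, the calculated barrier 17.6 kcal/mol; they part by 0.5 kcal/mol: inside the margin.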